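`CC(=O)N(C)c1ccc[c:1]([O:3][C:7](C)=[S:5])c1>>CC(=O)N(C)c1ccc[c:1]([S:5][C:7](C)=[O:3])c1`

`CC(C)(C)c1ccc[c:1]([O:3][C:7](C)=[S:5])c1>>CC(C)(C)c1ccc[c:1]([S:5][C:7](C)=[O:3])c1`

As drawn, from left to right, either reaction is a 1,3 shift of an aryl group from oxygen to sulfur in O-aryl thiono compounds.

One group separates the two structures: a ring substituent, which is acetyl(methyl)amino in the acetyl(methyl)amino member and tert-butyl in the tert-butyl member. Every other atom is common to both. Each reactant is a thiono compound built on a benzene ring. Ring carbon C1 carries O3, O3 is joined to C7, and C7 bears a methyl group and a double bond to S5. In both reactions the C1-S5 bond forms and the C1-O3 bond breaks. In the same step the O3-C7 bond rises to a double bond and the C7-S5 bond drops to a single bond. The changed group stands on a ring carbon in the meta position to C1. One ring carbon, bearing a hydrogen, lies between that position and C1, so the group sits on no atom that gains or loses a bond and on no neighbour of one. In the acetyl(methyl)amino member the ring is attached to a nitrogen that also carries a methyl group and an acetyl group; in the tert-butyl member it is attached to a quaternary carbon with three methyl groups. Each product is a thioester: S5 links C1 to C7, and C7 carries O3 as its carbonyl oxygen, along with its methyl group.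

The zero of both barriers is the reactant at its lowest located minimum; one set of geometries, from the gas phase, serves both media; the numbers compared are electronic energies at B3LYP-D3(BJ)/def2-SVP; two barriers that lie 1.0 kcal/mol or less apart count as too close to call. The acetyl(methyl)amino member's barrier stands at 41.1 kcal/mol and the tert-butyl member's at 42.2 kcal/mol in the gas phase; between the two lies a gap of 1.1 kcal/mol, the acetyl(methyl)amino member being the lower. In a conductor-like polarizable continuum model of acetonitrile the calculation gives 41.3 kcal/mol for the acetyl(methyl)amino member and 42.3 kcal/mol for the tert-butyl member; at 1.0 kcal/mol apart the two are too close to call. The acetyl(methyl)amino member's barrier moves by +0.2 kcal/mol from the gas phase to the conductor-like model of acetonitrile, the tert-butyl member's by +0.1 kcal/mol: the gap (the tert-butyl member's barrier less the acetyl(methyl)amino member's) goes from +1.1 kcal/mol to +1.0 kcal/mol and so moves by 0.1 kcal/mol. Among 160 counted pairs that 145 reactions of the class form, the sizes of the moves have these medians: 0.3 kcal/mol for a barrier, 0.2 kcal/mol for a gap; for eight of ten gaps the move is 0.6 kcal/mol or less; where the gap is called in the gas phase, in 41 pairs, the order holds in the conductor-like model of acetonitrile in 31, turns in none and is too close to call in 10; this pair is one of those counted. Should a further pair of this class come up, the gap in the gas phase stands for the gap in the conductor-like model of acetonitrile, give or take 0.6 kcal/mol in eight cases of ten; a barrier by itself moves by 0.3 kcal/mol in the median, more than a gap (0.2 kcal/mol) but less than twice as far; the 0.6 kcal/mol comes from the spread of the gaps' moves and says nothing of the error of the continuum model. The gap of this pair moves by 0.1 kcal/mol, which lies within the 0.6 kcal/mol that covers eight cases of ten; the pair's order, called in the gas phase, comes too close to call in the conductor-like model of acetonitrile.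

How often such an estimate holds was counted on some computed cases of the class; for further cases it may hold less often.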